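What sits at the reacting atoms of the two molecules on the left, and what stands on the right? The reaction as drawn is `[CH2:8]=[O+:2][O-:6].FC(F)(F)c1ccc([CH:3]=[CH2:4])cc1>>FC(F)(F)c1ccc([C@@H:3]2[CH2:8][O:2][O:6][CH2:4]2)cc1`.

The step drawn here, read from left to right, is a 1,3-dipolar cycloaddition of a carbonyl oxide to an alkene.

What does each reactant bring? The carbonyl oxide `[CH2:8]=[O+:2][O-:6]` is a chain of three heavy atoms, C8, O2 and O6. C8 carries two hydrogens and a double bond to O2. O2 bears the formal positive charge and O6 the formal negative one.

The alkene `[CH2:4]=[CH:3]c1ccc(C(F)(F)F)cc1` is a benzene ring with two groups para to each other: a vinyl group and a trifluoromethyl group. C3 is the vinyl carbon attached to the ring, and it carries one hydrogen. C4 is the terminal vinyl carbon, with two hydrogens.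

What stands on the product side? The two reactants have become one molecule, `FC(F)(F)c1ccc([CH:3]2[CH2:8][O:2][O:6][CH2:4]2)cc1`, with no formal charge on any atom. Its five-membered ring is made of C3, C8, O2, O6 and C4, and the two oxygens are neighbours in it. C8 and C4 are methylene carbons, each bonded to one ring oxygen. C3 bears the ring's one substituent, the benzene ring with its trifluoromethyl group, and is not a stereocentre: its stereo mark in the drawn reaction comes only from the atom labels.

Which bonds are new, and which are gone? Two bonds form. C8-C3 joins the carbon of the carbonyl oxide to the vinyl carbon that bears the benzene ring. O6-C4 joins the terminal oxygen to the terminal vinyl carbon. C8-O2 drops to a single bond, and C3-C4 drops to a single bond.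

All energies are electronic energies in the gas phase; the two levels differ in how the energy is computed, not in the structures: the geometries are those of B3LYP-D3(BJ)/def2-SVP; reaction energies are differences between the separate, relaxed molecules of the two sides.

The reaction energy of this step is -64.6 kcal/mol at B3LYP-D3(BJ)/def2-SVP, -57.9 kcal/mol at B3LYP-D3(BJ)/def2-TZVP: a shift of +6.7 kcal/mol.

Among the 241 steps counted for this class, the same change of level shifts the reaction energy by +7.1 kcal/mol in the median, by +6.5 kcal/mol to +8.1 kcal/mol in eight of ten; this step is among those counted and lies inside that span.

With a further step of this class in hand, add 7.1 kcal/mol to its reaction energy at B3LYP-D3(BJ)/def2-SVP to estimate the one at B3LYP-D3(BJ)/def2-TZVP; 1.0 kcal/mol is the margin, that span's farthest reach from its median; the margin tells how well the one level can stand in for the other in this class, not how accurate either is.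

On this step: -64.6 kcal/mol plus 7.1 kcal/mol gives -57.5 kcal/mol; the value computed at B3LYP-D3(BJ)/def2-TZVP is -57.9 kcal/mol, a gap of 0.4 kcal/mol, inside the margin. On the same geometries the more reliable ωB97M-V/def2-TZVP gives this step a reaction energy of -68.9 kcal/mol.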